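`Cc1co[cH:1][n:5]1`

Notes to self on the oxazole proton shift. The bonds change inside a ring of three atoms at the saddle point: C1, H1 and N5. C1 is the ring carbon that sits between the oxygen and N5, and in the starting material `Cc1co[cH:1][n:5]1` it carries H1. N5 is its direct neighbour in the five-membered ring and bears no hydrogen there. In the product `Cc1c[o+][c-:1][nH:5]1` the hydrogen stands on N5, C1 is drawn with a negative formal charge and the ring oxygen with a positive one. The methyl group on the carbon next to N5 is drawn the same on both sides, and so is the five-membered ring itself. Whole step: `Cc1co[cH:1][n:5]1>>Cc1c[o+][c-:1][nH:5]1`.

So the bookkeeping is short. C1-H1 breaks. N5-H1 forms. Two bonds, one hydrogen that moves from an atom to the atom beside it, nothing else on the list.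

The saddle point and the two minima on either side of it were optimised at B3LYP-D3(BJ)/def2-SVP in the gas phase. Every other level here is a single point on those same geometries. Questions I want these notes to answer later. How high is the climb from the starting minimum? How far does that number move when the level is swapped while the geometries stay put? Which way does each swap go? And where does the product end sit against the starting end?

Convention, stated once so I do not mix things up: barriers are counted from the minimum at the reactant end of the path; unless something else is named they are given in electronic energy, in the gas phase, at B3LYP-D3(BJ)/def2-SVP.

Barriers, going through the levels by name: on the geometries optimised at B3LYP-D3(BJ)/def2-SVP, the saddle point's and those of the minima on both sides, the barrier in electronic energy above the minimum at the reactant end of the path in the gas phase comes to 75.6 kcal/mol at B3LYP-D3(BJ)/def2-SVP, 75.7 kcal/mol at B3LYP/def2-SVP, 74.6 kcal/mol at M06-2X/def2-TZVP and 73.4 kcal/mol at ωB97M-V/def2-TZVP.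

Now the reaction energies, same order of levels. For the geometry's own level the calculation gives a 30.7 kcal/mol reaction energy in electronic energy between the minima at the two ends of the path at B3LYP-D3(BJ)/def2-SVP in the gas phase. With the dispersion term left out it gives a 31.1 kcal/mol reaction energy in electronic energy between the minima at the two ends of the path at B3LYP/def2-SVP//B3LYP-D3(BJ)/def2-SVP in the gas phase. Next in line, the calculation gives a 29.9 kcal/mol reaction energy in electronic energy between the minima at the two ends of the path at M06-2X/def2-TZVP//B3LYP-D3(BJ)/def2-SVP in the gas phase. The remaining single point yields a 29.1 kcal/mol reaction energy in electronic energy between the minima at the two ends of the path at ωB97M-V/def2-TZVP//B3LYP-D3(BJ)/def2-SVP in the gas phase.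

Then the shifts of the barrier against the geometry's own level. As for the dispersion term, at B3LYP-D3(BJ)/def2-SVP, in electronic energy, the D3(BJ) dispersion term moves the barrier, counted from the minimum at the reactant end of the path, by 0.1 kcal/mol, which counts as about the same. For the remaining swap, the calculation finds that, set against B3LYP-D3(BJ)/def2-SVP, ωB97M-V/def2-TZVP//B3LYP-D3(BJ)/def2-SVP lowers the barrier, counted from the minimum at the reactant end of the path, by 2.2 kcal/mol, both in electronic energy in the gas phase.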